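In `COC(OC)[C:6]#[N+:3][N-:2][C:10](C)=[C:1](C)[CH3:8]>>COC(OC)/[CH:6]=[N:3]/[N:2]=[C:10](/C)[C:1](C)=[CH2:8]`, the bonds to be made and broken are H8-C6, which forms, and H8-C8, which breaks. As drawn, from left to right, this step is a [1,6] shift of hydrogen from a methyl group, cis to the dipole on the far carbon of the vinyl group, to the nitrile carbon of an N-vinyl nitrile imine, giving an azine. This shift is one of two rival steps of this nitrile imine, and this calculation does not show it to beat the other, ring closure to a 4H-pyrazole.

Start with the drawing, atom by atom, before asking anything of the calculation. H8 begins on C8, a methyl carbon attached to C1. C1 also carries a second methyl group and is double-bonded to C10. C10 carries a methyl group of its own and is bonded to N2. N2 is joined to N3, and N3 is triply bonded to C6, which bears the carbon with two methoxy groups. The drawing also asks for a shift of bonding along the chain: C8-C1 rises to a double bond, C1-C10 drops to a single bond, C10-N2 rises to a double bond and N3-C6 drops from a triple to a double bond.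

A sceptic wants several things settled. How long are the two bonds to H8 at the saddle point? How far has each come? Does one run ahead of the other? The two ends of the path give the scale, with H8-C8 measuring 1.11 Å at the reactant end of the path and H8-C6 measuring 1.10 Å at the product end of the path. The optimised saddle point has H8-C6 at 1.38 Å and H8-C8 at 1.33 Å at the transition state.

Progress needs a second measure: the charges are IAO charges and the bond orders are of Wiberg's kind, in the IAO basis, at B3LYP-D3(BJ)/def2-SVP. At the saddle point the calculation has a bond order of 0.41 for H8-C6 at the transition state and a bond order of 0.50 for H8-C8. H8-C6 has covered 45% of the way to its product bond order, and H8-C8 has covered 47% of the way to its product bond order. H8-C8 and H8-C6 are about equally far along at the transition state.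

Where, then, does this structure lie between reactant and product? The two forming and breaking bonds have made 46% of their change in bond order on average at the transition state, and the saddle point is central.

Do the bonds along the chain change in a separate stage? Along the path the bonds change in one stage. The same structure has a bond order of 1.27 for C8-C1 at the transition state, a bond order of 1.45 for C1-C10 and a bond order of 1.30 for C10-N2.

Does H8 change its charge on the way across? The computed values are H8 with a charge of 0.13 e at the reactant end of the path and H8 with a charge of 0.13 e at the transition state.

Two questions remain: how high is the pass, and where does the step end? Unless the sentence names something else, read every energy as free energy (harmonic, 1 M) at M06-2X/def2-TZVP on geometries from B3LYP-D3(BJ)/def2-SVP in the gas phase and every barrier as measured from the minimum at the reactant end of the path. Reaching this saddle point costs a 21.2 kcal/mol barrier in free energy (harmonic, 1 M) above the minimum at the reactant end of the path at M06-2X/def2-TZVP//B3LYP-D3(BJ)/def2-SVP in the gas phase. The step closes with a reaction energy of -26.8 kcal/mol in free energy (harmonic, 1 M) between the minima at the two ends of the path at M06-2X/def2-TZVP//B3LYP-D3(BJ)/def2-SVP in the gas phase.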